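The bonds to be made and broken are read off the labelled reaction `N#C[C:8](=[CH2:1])[CH-:6][N+:5]#[C:9]c1cccc(C(F)(F)F)c1>>N#C[C:8]1=[CH:6][N:5]=[C:9](c2cccc(C(F)(F)F)c2)[CH2:1]1`. The step drawn here, read from left to right, is a 1,5-electrocyclisation of a C-vinyl nitrile ylide. The one bond to be made is C9-C1, and no bond breaks as drawn. The reactant is an open-chain molecule with two formal charges on neighbouring atoms: C6, which carries one hydrogen, has a formal negative charge, and N5 has a formal positive charge. The atoms C1, C8, C6, N5 and C9 make up an unbranched chain, with C1 and C9 at its two ends. N5 has a triple bond to C9, and C9 has a phenyl ring as its other partner, with a trifluoromethyl group meta to C9 on that ring. C8 bears a cyano group and has a double bond to C1, a methylene end with two hydrogens. The product is a neutral molecule built on a five-membered ring of one nitrogen and four carbons. C9-C1 forms and closes this ring, joining the methylene end to the carbon that bears the phenyl ring. C8-C1 drops to a single bond, and C6-C8 rises to a double bond. C9-N5, a triple bond in the reactant, is a double bond in the product. C9 has three neighbours in the product: N5, C1 and the phenyl ring. The cyano group stands on C8, a ring carbon bonded to C1 and C6.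

Each reaction energy is taken between the reactant and the product, each at its lowest located minimum; all energies are electronic energies in the gas phase; the two levels differ in how the energy is computed, not in the structures: the geometries are those of B3LYP-D3(BJ)/def2-SVP. This step's reaction energy reads -46.8 kcal/mol at B3LYP-D3(BJ)/def2-SVP and -53.8 kcal/mol at ωB97M-V/def2-TZVP; the shift is -7.0 kcal/mol. Within the class, over 145 counted steps, the shift has its median at -8.9 kcal/mol; -9.8 kcal/mol to -7.4 kcal/mol holds eight of ten; this step is among those counted and lies over that span. With a further step of this class in hand, the estimate of the reaction energy at ωB97M-V/def2-TZVP is the value at B3LYP-D3(BJ)/def2-SVP less 8.9 kcal/mol, give or take 1.5 kcal/mol, that span's farthest reach from its median; that margin is on the change of level alone. For this step the rule yields -46.8 kcal/mol less 8.9 kcal/mol, that is -55.7 kcal/mol; the calculation at ωB97M-V/def2-TZVP has -53.8 kcal/mol; the two values lie 1.9 kcal/mol apart, outside the margin; if the 8.9 kcal/mol is left out, the gap comes to 7.0 kcal/mol.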